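I start with what the forecaster could see. It had the two structures, the list of bonds that change, the method and the medium. It had no energy, no length, no bond order. I hold myself to the same view for now.

The reactant is `C=C(N=[N+:4]=[N-:3])[C-:6]=[NH2+:1]`. The product is `C=C1N=[N:4][N:3]=[C:6]1[NH2:1]`. I read the drawing. C6 carries a formal negative charge and a double bond to N1, which carries a formal positive charge. An azide hangs on the neighbouring carbon, the one that also bears the exocyclic methylene group. N3 is the terminal azide nitrogen, N4 the central one. Nothing breaks. C6-N3 forms, and that closes a ring of five atoms. In the product N1 is drawn as an amino group on the ring, N4-N3 has dropped from a double to a single bond, and every formal charge is gone.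

Now the reasoning from the structures alone. The forecaster pictured C6 as a carbon nucleophile attacking the terminal nitrogen of the azide. It reasoned that a charge-separated reactant going to a neutral conjugated ring should be strongly downhill. The forecaster argued that no bond had to be broken and that the five-membered closure would be geometrically easy. It reasoned that such a closure should have a transition state like the reactant, with the new bond still long and the pi system hardly reorganised. The forecaster thought the cost would come mainly from bending the azide and turning the lone pair on C6 into line. It therefore expected a small barrier, a long forming bond and an early saddle point.

I commit to that picture and move to the calculation. Geometry comes ahead of energy. What does the saddle point look like? The calculation gives C6-N3 at 2.25 Å at the transition state, and the mode that carries the atoms across has a single imaginary frequency of 289i cm-1. For scale I note C6-N3 at 1.31 Å at the product end of the path. On the course of the path, the path runs in one stage.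

How far has the bonding moved? A convention is needed here: the bond orders are of Wiberg's kind, in the IAO basis and the charges are IAO charges, at B3LYP-D3(BJ)/def2-SVP. The calculation then gives a bond order of 0.31 for C6-N3 at the transition state, and C6-N3 stands at 19% of its change in bond order. The two neighbouring bonds show a bond order of 1.64 for C6-N1 and a bond order of 2.14 for N4-N3. For the charges on the attacking carbon the calculation gives -0.16 e on C6 at the reactant end of the path and -0.04 e on C6 at the transition state. On its partner it gives -0.15 e on N3 at the reactant end of the path and -0.13 e on N3 at the transition state.

Now I need energies, and again a convention: the level is M06-2X/def2-TZVP//B3LYP-D3(BJ)/def2-SVP in the gas phase and the energies are given in electronic energy, unless something else is named; a barrier is counted from the minimum at the reactant end of the path. For the whole step the calculation gives a reaction energy of -45.5 kcal/mol in electronic energy between the minima at the two ends of the path at M06-2X/def2-TZVP//B3LYP-D3(BJ)/def2-SVP in the gas phase. For the climb it gives a barrier of 21.5 kcal/mol in electronic energy above the minimum at the reactant end of the path at M06-2X/def2-TZVP//B3LYP-D3(BJ)/def2-SVP in the gas phase.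

I go through the guesses one at a time. On the length of the new bond: the blind forecast of 2.15 Å for C6-N3 at the transition state came out 0.10 Å too short, which counts as a hit. On where the saddle point lies along the path: the blind forecast that the transition state would be early holds: this is an early transition state. On the height of the climb: the blind forecast of 10.0 kcal/mol for the barrier in electronic energy above the minimum at the reactant end of the path at M06-2X/def2-TZVP//B3LYP-D3(BJ)/def2-SVP in the gas phase came out 11.5 kcal/mol too low.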